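`[Rh+2:1]<-1<-2<-3<-4([O:6]C(=[O:3])C(C)(C)C)(<-[n:2]5c(c6c(cccc6)c(=O)n5C(=O)c5cccs5)-c5cncc[cH:5]5)<-[c]5(C)[c]4(C)[c-]1([c]2(C)[c]35C)C`

The organic partner is a phthalazinone held on rhodium through its ring nitrogen N2. The ring nitrogen bonded to N2 carries a thiophene carbonyl group, a benzene ring is fused to the same six-membered ring, and the ring carbon bonded to N2 carries a pyridine ring. Within that pyridine, C5 stands next to the carbon joined to the phthalazinone, and it holds H5. The step takes this phthalazinone complex of rhodium to its metalated product: `[Rh+2:1]<-1<-2<-3<-4([O:6]C(=[O:3])C(C)(C)C)(<-[n:2]5c(c6c(cccc6)c(=O)n5C(=O)c5cccs5)-c5cncc[cH:5]5)<-[c]5(C)[c]4(C)[c-]1([c]2(C)[c]35C)C>>[Rh+2:1]1<-2<-3<-4<-5(<-[O:6]=C([OH:3])C(C)(C)C)(<-[c-]6([c]2([c]3([c]4([c]56C)C)C)C)C)<-[n:2]2n(C(=O)c3cccs3)c(=O)c3ccccc3c2-c2[c:5]1ccnc2`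

OrbMol v2 (a neural network potential) provided both energies and geometries. An arrow marks a ligand atom that lends electrons to the metal, and neighbouring carbons with arrows are held side-on as one unit. At the start Rh1 holds pentamethylcyclopentadienyl and pivalate. Of the pivalate, O6 is the oxygen on the metal and O3 is the free carbonyl oxygen, and the tert-butyl group stays on the carboxyl carbon throughout. The complex is a cation with one charge, computed without a counterion.

Which atoms move, and which partner takes the hydrogen? By the drawing, Rh1-C5 and H5-O3 form, and C5-H5 breaks. What happens here is a carbon-hydrogen cleavage at rhodium in which a bound carboxylate takes the hydrogen. In the product drawing, O3 holds the former H5 and the pivalic acid stays on Rh1 through O6, while C5, N2 and the two carbons between them close a five-membered ring with the metal. Where does the count of the barrier begin? Opening the carboxylate chelate comes before this step and is not in the barrier.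

How far has the new metal-carbon contact come at the transition state? At the saddle point Rh1-C5 stands at 2.26 Å; it is 3.51 Å in the reactant form and 2.04 Å in the product form. How is H5 shared there between C5 and O3? C5-H5 passes from 1.08 Å in the reactant form to 1.36 Å in the transition structure. H5-O3 is 1.30 Å at the saddle and 0.98 Å in the product form. The angle C5-H5-O3 measures 160° in the transition structure. Does O6 hold on to the metal through all three points? Rh1-O6 passes from 2.04 Å in the reactant form to 2.11 Å in the transition structure and to 2.17 Å in the product form. What angles does the metal present to C5? At the transition state the angle O6-Rh1-C5 comes to 98°. The angle N2-Rh1-C5 is 78° at the saddle point and 77° in the product form.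

OrbMol v2 imitates ωB97M-V/def2-TZVPD; a small network taught at this level on similar steps corrected its electronic energies. What does the step cost on this surface? Barriers start from the first minimum, in gas-phase electronic energy. The step demands a climb of 14.9 kcal/mol to the saddle point. One initial conformer stands behind the barrier. End minus start comes to 0.4 kcal/mol, and the two count as level. Zero-point energy is left out of the electronic energies, and a hydrogen moves in this step.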